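The forecaster saw two structures, the bonds that change, the level and the medium; it saw no number of the calculation, neither an energy nor a distance. The step as drawn is `C[C:2](=[O:3])/[C:1]([N+](=O)[O-])=[C:6](/C)[CH3:9]>>C/[C:2]([OH:3])=[C:1](\[N+](=O)[O-])[C:6](C)=[CH2:9]`. As drawn, from left to right, this step is a [1,5] sigmatropic shift of hydrogen from a methyl group, cis to the carbonyl group, to the oxygen of an enone or enal, giving a dienol.

On the left side, C2 carries a methyl group and the carbonyl oxygen O3, and it is bonded to C1. C1 bears the nitro group and is double-bonded to C6. C6 carries two methyl groups, and one of them is C9, which holds H9 among its three hydrogens. On the right side the former H9 sits on O3, and C9 has become a methylene end, double-bonded to C6. The drawing therefore asks for two changes at hydrogen: H9-C9 breaks and H9-O3 forms. Around them the heavy atoms reorganise: C9-C6 rises to a double bond and C1-C2 rises to a double bond, while C6-C1 drops to a single bond and C2-O3 drops to a single bond. The nitro group stays on C1 on both sides, and the methyl group stays on C2.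

The forecaster reasoned that the barrier would come from a stretched arrangement, with the migrating hydrogen roughly midway between a carbon and an oxygen. The forecaster mistook C9 for an ordinary unactivated carbon, though it is allylic and activated by its γ position in a nitro-substituted enone. The forecaster thought that the carbonyl oxygen would have to reach with a lone pair for a hydrogen held by carbon. It concluded that no special activation would lower the barrier much. The forecaster expected strong stretching of the carbon-hydrogen bond at the transition state. The forecaster expected the hydrogen to stand slightly closer to oxygen, because it assumed that oxygen-hydrogen bonds would be shorter. The forecaster concluded that the transition state would be central along the path.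

The calculation now takes over, and the first question is one of geometry: how far has H9 travelled at the top of the path? The bond that breaks begins with an H9-C9 distance of 1.10 Å at the reactant end of the path. The optimised path then arrives at an H9-C9 distance of 1.35 Å at the transition state. The forecast of 1.38 Å for H9-C9 was 0.03 Å too long, which counts as a hit. The bond that forms ends the path with an H9-O3 distance of 0.98 Å at the product end of the path. The computed saddle point places the migrating hydrogen at an H9-O3 distance of 1.27 Å at the transition state. For the oxygen side, the forecast of 1.23 Å for H9-O3 was 0.04 Å too short, which counts as a hit.

Which motion carries the hydrogen across? The saddle point has a single imaginary frequency of 1609i cm-1. H9-O3 makes up 55% of the stretching of the two forming and breaking bonds in the imaginary mode, and H9-C9 makes up 45% of the stretching of the two forming and breaking bonds in the imaginary mode. The path runs in one stage.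

Two measures describe the electrons along this path: the bond orders are of Wiberg's kind, in the IAO basis and the charges are IAO charges, at B3LYP-D3(BJ)/def2-SVP. The migrating atom goes from a charge of 0.17 e on H9 at the reactant end of the path to a charge of 0.27 e on H9 at the transition state. Its carbon goes from a charge of -0.39 e on C9 at the reactant end of the path to a charge of -0.45 e on C9 at the transition state. Its oxygen goes from a charge of -0.41 e on O3 at the reactant end of the path to a charge of -0.40 e on O3 at the transition state.

How far have the bonds come by that point? At the hydrogen the calculation has an H9-C9 bond order of 0.45 and an H9-O3 bond order of 0.39. The carbon skeleton shows a C9-C6 bond order of 1.39, a C1-C2 bond order of 1.26 and a C6-C1 bond order of 1.29. The carbonyl group has a C2-O3 bond order of 1.47. H9-C9 has made 54% of its change in bond order, and H9-O3 has made 49% of its change in bond order. On average the two forming and breaking bonds stand at 51% of their change in bond order, and the structure has a synchronicity of 0.95 at the transition state. The blind forecast that the transition state would be central holds: the transition state is central.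

How high is the climb? Energies come next: unless something else is named, barriers are counted from the minimum at the reactant end of the path and given in electronic energy, in the gas phase, at ωB97M-V/def2-TZVP//B3LYP-D3(BJ)/def2-SVP. The step carries a 6.9 kcal/mol reaction energy between the minima at the two ends of the path, in electronic energy at ωB97M-V/def2-TZVP//B3LYP-D3(BJ)/def2-SVP in the gas phase. Two continuum models of the surroundings can be set beside the isolated molecule. At B3LYP-D3(BJ)/def2-SVP, in electronic energy, the SMD (solvation model based on density) continuum model of acetonitrile in place of the gas phase moves the barrier, counted from the reactant at its lowest located minimum, by 0.8 kcal/mol: the two values count as about the same. At B3LYP-D3(BJ)/def2-SVP, in electronic energy, the SMD (solvation model based on density) continuum model of toluene in place of the gas phase moves the barrier, counted from the reactant at its lowest located minimum, by 0.7 kcal/mol: the two values count as about the same. One set of structures, the saddle point and the minima on both sides as optimised at B3LYP-D3(BJ)/def2-SVP, gives a barrier in electronic energy above the minimum at the reactant end of the path in the gas phase of 24.2 kcal/mol at B3LYP-D3(BJ)/def2-SVP, 29.7 kcal/mol at M06-2X/6-31G(d), 22.5 kcal/mol at PBE0-D3(BJ)/def2-SVP, 23.8 kcal/mol at PBE0-D3(BJ)/def2-TZVP and 28.6 kcal/mol at ωB97M-V/def2-TZVP. The blind forecast of 37.0 kcal/mol for the barrier in electronic energy above the minimum at the reactant end of the path at ωB97M-V/def2-TZVP//B3LYP-D3(BJ)/def2-SVP in the gas phase was 8.4 kcal/mol too high.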